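In `CCC(=O)/[CH:1]=[CH:3]/[CH2:9][Se@:6](C)=[O:8]>>CCC(=O)[C@@H:1]([CH:3]=[CH2:9])[O:8][Se:6]C` one bond has to be made, C1-O8, and one has to be broken, C9-Se6. The step drawn here, read from left to right, is a [2,3]-sigmatropic rearrangement of an allylic sulfoxide or selenoxide (the Mislow-Evans type). The reactant `CCC(=O)/[CH:1]=[CH:3]/[CH2:9][Se@:6](C)=[O:8]` is an open chain with no ring in it. Its reacting carbons run along the chain in the sequence C1, C3, C9: C1 and C3 are joined by a double bond drawn trans, and C9 is a methylene carbon. C1 bears one hydrogen and the carbonyl carbon of a propanoyl group, and beyond that carbonyl carbon the chain ends in an ethyl group. The carbonyl oxygen carries no label and stands outside the list of changing bonds. C3 bears one hydrogen. C9 bears two hydrogens and Se6. Se6 carries a methyl group and O8, drawn with a double bond, and it is a stereocentre as drawn. O8 is bonded to Se6 alone. Three further bonds change in the same step: C1-C3 drops to a single bond, C3-C9 rises to a double bond, and Se6-O8 drops to a single bond. At the saddle point the reacting atoms C1, C3, C9, Se6 and O8 form a ring of five atoms, and the propanoyl carbonyl group is s-cis to the reacting C1-C3 double bond. Each carbon keeps its hydrogens: one on C1, one on C3 and two on C9. The product `[CH2:9]=[CH:3][C@@H:1]([O:8][Se:6]C)C(=O)CC` has a new carbon-oxygen bond at C1, which now bears the propanoyl group, a hydrogen, O8 and a terminal vinyl group made up of C3 and C9. O8 now links C1 to Se6, which retains its methyl group. C1 is the stereocentre of the product as drawn. Geometries from B3LYP-D3(BJ)/def2-SVP; on them electronic energies in the gas phase, barriers from the reactant at its lowest located minimum. At B3LYP-D3(BJ)/def2-SVP this step's barrier is 9.3 kcal/mol, at B3LYP-D3(BJ)/def2-TZVP 12.5 kcal/mol: a move by +3.2 kcal/mol. Among the 63 steps of its class computed alike the median move is +5.6 kcal/mol; between +2.4 kcal/mol and +6.9 kcal/mol lie eight of ten: this step lies inside that span. The barrier at B3LYP-D3(BJ)/def2-SVP with the class's median added came within 3.2 kcal/mol of the barrier at B3LYP-D3(BJ)/def2-TZVP in eight of ten or more of these steps: allow for as much on a next step of the class. On this step itself 9.3 kcal/mol with the median added gives 14.9 kcal/mol, 2.4 kcal/mol from the 12.5 kcal/mol at B3LYP-D3(BJ)/def2-TZVP: within that allowance; without the median added the miss is 3.2 kcal/mol; this step is one of the 63 steps counted.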